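Question: for the splitting of `CC1(N)COC1` into `C=C(C)N` and `C=O`, what would one forecast from the structures alone for the barrier, for the lengths of the two breaking bonds and for the position of the transition state, and what does the calculation give?

The forecaster could see the drawn structures, the list of bonds that change, the level and the medium. It could see no number of the calculation. The labelled reaction is `C[C:3]1(N)[CH2:5][O:6][CH2:8]1>>C[C:3](N)=[CH2:5].[O:6]=[CH2:8]`. The reactant is a ring of four atoms, C3, C5, O6 and C8. C3 carries a methyl group and an amino group, while C5 and C8 are methylene groups on either side of O6. Between reactant and products C3-C8 breaks and C5-O6 breaks. C3-C5 rises to a double bond, and C8-O6 rises to a double bond. The reacting atoms at the saddle point are the four ring atoms themselves.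

The forecaster reasoned that two bonds lying opposite each other in such a ring would stretch unequally in one transition state. It reasoned that a stretching C3-C8 would leave C3 short of electrons, and that the lone pair of the nitrogen and the methyl group would support that centre. It thought that stretching C5-O6 would instead put the deficiency on a methylene carbon with nothing to support it. The forecaster therefore expected C3-C8 to be the longer of the two distances at the transition state, and it expected O6 to be still firmly attached to C5. The forecaster argued that the interplay of the nitrogen lone pair with the growing double bond should bring the barrier down. It also judged that weakening two bonds would keep the barrier high all the same. It expected both bonds to be lengthened in a transition state of central position.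

Bond orders (Wiberg, IAO basis) and IAO charges are ours, at B3LYP-D3(BJ)/def2-SVP on the geometries of the RGD1 data set. The saddle point and the energies are that set's own: electronic energies at B3LYP-D3/TZVP in the gas phase, each side as the set optimised it, each molecule on its own. The set assigned the saddle point to this reaction with a trained classifier, and it reports no path followed from it at a DFT level.

At the saddle point the calculation gives C3-C8 at 1.85 Å and C5-O6 at 2.12 Å at the transition state. The bond orders give a second view of the same two bonds: the bond order of C5-O6 at the transition state, 0.33, is smaller than that of C3-C8, 0.51. On the share of change in each: C3-C8 stands at 47% of its change in bond order at the transition state, and C5-O6 stands at 66% of its change in bond order. The two bonds that remain appear as C3-C5 with a bond order of 1.21 and C8-O6 with a bond order of 1.24. The charges on the carbon bearing the amino group and on the oxygen come out as 0.07 e on C3 and -0.61 e on O6.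

For the energies, the calculation gives a barrier of 64.0 kcal/mol above the reactant. Across the two sides it gives a 0.0 kcal/mol reaction energy. For the back reaction it gives a reverse barrier above the separate products that comes to 64.1 kcal/mol.

Now the verdicts, item by item. On the carbon-carbon distance: the blind forecast of 2.30 Å for C3-C8 at the transition state came out 0.45 Å too long. On the carbon-oxygen distance: the forecast of 1.92 Å for C5-O6 came out 0.20 Å too short. On the position: the blind forecast that the transition state would be central holds: this is a central transition state. On the height: the blind forecast of 52.0 kcal/mol for the barrier came out 12.0 kcal/mol too low.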